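Ring as drawn, ethoxy member: `CCO[C:6]1=[CH:4][CH:2]=[CH:1][C:3](C)(C)[S:7]1`. C3 carries two methyl groups and is bonded to S7. C6, on the other side of S7, carries the ethoxy group. The partner, `CC[C:6]1=[CH:4][CH:2]=[CH:1][C:3](C)(C)[S:7]1`, has an ethyl group on C6 and is otherwise the same. Six ring atoms in each: S7, C3, C1, C2, C4, C6.

The step as drawn: `CCO[C:6]1=[CH:4][CH:2]=[CH:1][C:3](C)(C)[S:7]1>>CCO[C:6](/[CH:4]=[CH:2]\[CH:1]=[C:3](C)C)=[S:7]`. S7-C3 breaks and S7-C6 rises to a double bond. Along the chain, C3-C1 and C2-C4 rise to a double bond, while C1-C2 and C4-C6 drop to a single bond. The varied group thus stands on C6, next to S7, and C6 is no end of the breaking bond.

The forecaster pictured thiocarbonyl character already developing at C6 and S7 in the transition state. The forecaster reasoned that an ethoxy oxygen lone pair would donate strongly into that group, while the same donation would give less in the reactant. An ethyl group should change little in either state. The ethoxy group should then stabilize the transition state more than the reactant, and the ethoxy member should have the lower barrier. It guessed a value for the gap as well, of the order a donor would bring to a developing thiocarbonyl.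

What follows is electronic energy at ωB97M-V/def2-TZVP on geometries from B3LYP-D3(BJ)/def2-SVP in the gas phase, with each barrier counted from the reactant at its lowest located minimum, wherever nothing else is named. On the direction of the effect, the blind forecast that the ethoxy member would have the lower barrier holds: the barrier in electronic energy above the reactant at its lowest located minimum at ωB97M-V/def2-TZVP//B3LYP-D3(BJ)/def2-SVP in the gas phase for the ethyl member, 32.0 kcal/mol, is higher than that for the ethoxy member, 25.4 kcal/mol. The blind forecast of 3.0 kcal/mol for the gap by which the ethoxy member would lie below the other, both barriers taken in electronic energy above the reactant at its lowest located minimum at ωB97M-V/def2-TZVP//B3LYP-D3(BJ)/def2-SVP in the gas phase, came out 3.6 kcal/mol too small. In the calculation, the barrier in electronic energy above the reactant at its lowest located minimum at ωB97M-V/def2-TZVP//B3LYP-D3(BJ)/def2-SVP in the gas phase of the ethyl member lies 6.6 kcal/mol above that of the ethoxy member.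

Now the two transition states. The bond to ask about is S7-C3, the one that breaks. Its length comes straight from the optimised structures: S7-C3 at the transition state of the ethyl member, 2.64 Å, is longer than that bond at the transition state of the ethoxy member, 2.46 Å. How far has that bond come? Bond orders are Wiberg bond orders in the IAO basis, at B3LYP-D3(BJ)/def2-SVP. On that measure, the share of its change in bond order that S7-C3 has made at the transition state of the ethoxy member, 60%, is smaller than that at the transition state of the ethyl member, 73%. As for the place of the saddle point on the path, the transition state is late in both members.

Next, the open chains at the far end of the step. Where the step ends, the reaction energy in electronic energy between the reactant and the product, each at its lowest located minimum at ωB97M-V/def2-TZVP//B3LYP-D3(BJ)/def2-SVP in the gas phase for the ethoxy member, 5.5 kcal/mol, is lower than that for the ethyl member, 19.4 kcal/mol. For a second look at the barriers, the barrier in electronic energy above the reactant at its lowest located minimum at B3LYP-D3(BJ)/def2-SVP in the gas phase for the ethyl member, 24.1 kcal/mol, is higher than that for the ethoxy member, 16.4 kcal/mol.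

Does the S7-C3 distance at the transition state go along with the barrier in this pair?

In this pair the lower barrier in electronic energy above the reactant at its lowest located minimum at ωB97M-V/def2-TZVP//B3LYP-D3(BJ)/def2-SVP in the gas phase goes with the shorter S7-C3 distance at the transition state.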